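What stands on the reacting atoms? The diene `F/[CH:7]=[CH:3]/[CH:5]=[CH2:6]` carries a fluorine on C7, one end of its chain of four carbons, while the other end, C6, is a plain methylene carbon. Between them lie C3 and C5, each with one hydrogen. The partner `N#C/[CH:8]=[CH:9]\C#N` has a cyano group on each of its two alkene carbons, C8 and C9, and the two cyano groups are drawn on the same side of the double bond.

Which bonds must change? C6-C8 forms and C7-C9 forms, which closes a cyclohexene. As drawn, C5-C3 rises to a double bond, while C7-C3, C5-C6 and C8-C9 drop to single bonds. In the product the carbon that bears the fluorine, C7, stands next to C9, a carbon that bears a cyano group.

Where is the fork? Both ways make the same two bonds and give the same connectivity. They differ in the relative configuration at C8 and C9 against C7. The endo path leads to `N#C[C@@H]1[C@H](F)C=CC[C@@H]1C#N`. The exo path leads to `N#C[C@H]1[C@H](F)C=CC[C@H]1C#N`. In each path the reacting atoms form a ring of six atoms at the transition state.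

What would one expect from the structures alone? The forecaster reasoned that in the endo arrangement the cyano groups would find a weak attractive contact with the diene's pi system. It reasoned that slender, linear cyano groups should suffer nothing much for that arrangement, and that the exo arrangement would go without such contacts. Against endo, the forecaster thought that the cyano group on C9 and the fluorine on C7 might repel each other mildly. The forecaster expected that the endo path would have the lower barrier.

Before any energy, the convention: unless something else is named, an energy here is an electronic energy at ωB97M-V/def2-TZVP on geometries from B3LYP-D3(BJ)/def2-SVP in the gas phase, and a barrier is counted from the separated molecules. On the two barriers, the blind forecast that the endo path would have the lower barrier does not hold: the barrier in electronic energy above the separated molecules at ωB97M-V/def2-TZVP//B3LYP-D3(BJ)/def2-SVP in the gas phase on the exo path, 17.9 kcal/mol, and that on the endo path, 17.7 kcal/mol, are about the same.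

How wide is the gap between them? In the calculation, the barrier in electronic energy above the separated molecules at ωB97M-V/def2-TZVP//B3LYP-D3(BJ)/def2-SVP in the gas phase of the endo path and that of the exo path lie 0.2 kcal/mol apart, which counts as about the same.

What do the two saddle points look like? On the endo side, C7-C9 at the endo transition state, 2.30 Å, is longer than C6-C8, 2.21 Å. On the exo side, C6-C8 at the exo transition state, 2.20 Å, is shorter than C7-C9, 2.30 Å. A word on terms comes next: bond orders are Wiberg bond orders in the IAO basis, at B3LYP-D3(BJ)/def2-SVP. Set side by side, the two paths are about the same in the C6-C8 distance, the C7-C9 distance, the share of its change in bond order that C6-C8 has made and the share of its change in bond order that C7-C9 has made, all at the transition state. As for the position along the way, the transition state is early in both paths.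

Do the products differ in energy? For the two cyclohexenes the computed values say that the reaction energy in electronic energy between the separate, relaxed molecules of the two sides at ωB97M-V/def2-TZVP//B3LYP-D3(BJ)/def2-SVP in the gas phase on the endo path, -47.4 kcal/mol, is higher than that on the exo path, -49.4 kcal/mol.

What does the level of the geometries itself give for the barriers? There, the barrier in electronic energy above the separated molecules at B3LYP-D3(BJ)/def2-SVP in the gas phase on the exo path, 12.0 kcal/mol, and that on the endo path, 11.9 kcal/mol, are about the same.

Which path, then, can be named? By the computed electronic barriers, the endo path and the exo path lie too close to name a winner.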